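Student: How much does the barrier of this step depend on the level of theory?

Tutor: Let us begin with the reaction as drawn: `C[C:1](C)=[N+:2]=[N-:5].C/[CH:8]=[CH:3]\C=O>>C[C:1]1(C)[N:2]=[N:5][C@@H:3](C=O)[C@H:8]1C`. On the left, C1 carries two methyl groups and no hydrogen, and it is bonded to N2. N2 bears a formal positive charge, and N5, at the end of the chain, bears a formal negative charge. On the alkene, C8 carries one methyl group and one hydrogen, while C3 carries one hydrogen and the carbonyl group. Two bonds form, C1-C8 and N5-C3. C8-C3 drops to a single bond, and so does C1-N2. The product as drawn holds a five-membered ring made of C1, N2, N5, C3 and C8. As drawn, from left to right, this step is a 1,3-dipolar cycloaddition of a diazo compound to an alkene.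

Now to the calculation. The saddle point and the minima on both sides were optimised at B3LYP-D3(BJ)/def2-SVP in the gas phase, and every other level here is a single point on those structures. At the saddle point the reacting atoms C1, N2, N5, C3 and C8 form a ring, and the carbonyl group on C3 is s-cis.

Three questions are open. How high is the saddle point above the separated molecules? How much energy does the whole step release? How far do these two numbers differ from level to level?

Unless something else is named, an energy here is an electronic energy at B3LYP-D3(BJ)/def2-SVP in the gas phase and a barrier is counted from the separated molecules. We take the geometry's own level to begin with, and there the calculation arrives at a barrier of 3.9 kcal/mol in electronic energy above the separated molecules at B3LYP-D3(BJ)/def2-SVP in the gas phase. For the whole step, it has a reaction energy of -29.3 kcal/mol in electronic energy between the separate, relaxed molecules of the two sides at B3LYP-D3(BJ)/def2-SVP in the gas phase.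

What happens when the basis set is changed? This single point yields a barrier of 3.0 kcal/mol in electronic energy above the separated molecules at B3LYP-D3(BJ)/6-31G(d)//B3LYP-D3(BJ)/def2-SVP in the gas phase. The two sides of the reaction are separated by a reaction energy of -32.5 kcal/mol in electronic energy between the separate, relaxed molecules of the two sides at B3LYP-D3(BJ)/6-31G(d)//B3LYP-D3(BJ)/def2-SVP in the gas phase. Set against B3LYP-D3(BJ)/def2-SVP, B3LYP-D3(BJ)/6-31G(d)//B3LYP-D3(BJ)/def2-SVP moves the barrier, counted from the separated molecules, by 0.9 kcal/mol: the two values count as about the same; both barriers are in electronic energy in the gas phase.

And what happens when the basis set of the geometry's level stays and the functional is changed? This single point comes to a barrier of 3.5 kcal/mol in electronic energy above the separated molecules at PBE0-D3(BJ)/def2-SVP//B3LYP-D3(BJ)/def2-SVP in the gas phase. For the whole step, the calculation has a reaction energy of -37.1 kcal/mol in electronic energy between the separate, relaxed molecules of the two sides at PBE0-D3(BJ)/def2-SVP//B3LYP-D3(BJ)/def2-SVP in the gas phase. Set against B3LYP-D3(BJ)/def2-SVP, PBE0-D3(BJ)/def2-SVP//B3LYP-D3(BJ)/def2-SVP moves the barrier, counted from the separated molecules, by 0.4 kcal/mol: the two values count as about the same; both barriers are in electronic energy in the gas phase.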